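What happens along the path of the step `CC(=O)C[S:4]C.C=C[CH2:1][Cl:5]>>C=C[CH2:1][S@@+:4](C)CC(C)=O.[Cl-:5]`, how high is its barrier, and in which order do the two bonds change?

In `C[S:4]CC(C)=O`, S4 carries a methyl group on one side and on the other a methylene group that leads to a ketone carbonyl; the carbonyl carbon stands two bonds from S4. In `C=C[CH2:1][Cl:5]`, C1 is a methylene carbon that bears Cl5 and is joined to a vinyl group. S4 has two carbon neighbours in the reactant and three in `C=C[CH2:1][S@@+:4](C)CC(C)=O`, where it bears a formal positive charge, while Cl5 ends as the free anion `[Cl-:5]`. S4-C1 forms and C1-Cl5 breaks. The step drawn here, read from left to right, is a bimolecular alkylation of a sulfide by an alkyl halide to a sulfonium salt.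

From the structures one would expect the sulfur-carbon bond to form as the carbon-chlorine bond breaks, through a single transition state with no intermediate. The forecaster reasoned that chloride would be a good leaving group, so the change at C1-Cl5 should run marginally ahead of the change at S4-C1. It expected the transition state near the middle of the path. The forecaster reasoned that the double bond next to C1 should lower the barrier compared with a simple primary alkyl chloride. It thought that the ketone should make S4 a slightly weaker donor than the sulfur of a plain dialkyl sulfide.

Now to the calculation: what follows is electronic energy at B3LYP-D3(BJ)/ma-def2-SVP (with p functions on hydrogen) in a conductor-like polarizable continuum model of acetonitrile wherever nothing else is named, with each barrier counted from the complex of the two partners; the geometries were optimised in that medium too. By bond order is meant the Wiberg bond order in the IAO basis, by charge the IAO charge.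

The atoms to watch are S4, C1 and Cl5: 24% into the stretch of the path in which the bonds change, the electronic energy at B3LYP-D3(BJ)/ma-def2-SVP (with p functions on hydrogen) in a conductor-like polarizable continuum model of acetonitrile stands at 8.7 kcal/mol above the complex of the two partners; S4-C1 is 2.87 Å long (bond order 0.12), C1-Cl5 is 2.22 Å long (0.62).

Where does the transition state lie? The transition state comes at 48% of the stretch of the path in which the bonds change. As to its position, the blind forecast that the transition state would be central holds: the two forming and breaking bonds have made 49% of their change in bond order at the transition state, on average: by that measure (under 40% early, over 60% late) it is central; where it lies on the way, in per cent of the stretch, is another measure.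

How high is the barrier? The climb comes out as a barrier in electronic energy above the complex of the two partners at ωB97M-V/def2-TZVP//B3LYP-D3(BJ)/ma-def2-SVP (with p functions on hydrogen) in a conductor-like polarizable continuum model of acetonitrile that comes to 22.2 kcal/mol. Beside it stands a barrier in electronic energy above the complex of the two partners at B3LYP-D3(BJ)/ma-def2-SVP (with p functions on hydrogen) in a conductor-like polarizable continuum model of acetonitrile that comes to 11.4 kcal/mol. The blind forecast of 22.0 kcal/mol for the barrier in electronic energy above the complex of the two partners at B3LYP-D3(BJ)/ma-def2-SVP (with p functions on hydrogen) in a conductor-like polarizable continuum model of acetonitrile lies 10.6 kcal/mol over the calculated value.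

Do the two bonds change together or one after the other? The blind forecast that C1-Cl5 would change before S4-C1 along the path holds: along the path S4-C1 lags behind C1-Cl5. C1-Cl5 is half changed at 36% of the stretch of the path in which the bonds change, and S4-C1 is half changed at 63% of that stretch. For the form of the profile, the blind forecast that the path would run in one stage holds: the path runs in one stage.

Back to S4-C1 and C1-Cl5: 74% into the stretch of the path in which the bonds change, the electronic energy at B3LYP-D3(BJ)/ma-def2-SVP (with p functions on hydrogen) in a conductor-like polarizable continuum model of acetonitrile stands at 8.3 kcal/mol above the complex of the two partners; S4-C1 is 2.31 Å long (bond order 0.59), C1-Cl5 is 2.79 Å long (0.12). The point at 74% of that stretch is not the path's end: its energy stands 14.2 kcal/mol above the minimum at the product end of the path. The calculation gives a -5.9 kcal/mol reaction energy in electronic energy between the minima at the two ends of the path at B3LYP-D3(BJ)/ma-def2-SVP (with p functions on hydrogen) in a conductor-like polarizable continuum model of acetonitrile.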